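Groups on the reacting atoms, read off the drawing `N#CC[C:8](CC#N)=[S+:3][O-:6].C[C:7]#[C:5]C=O>>C[C:7]1=[C:5](C=O)[C:8](CC#N)(CC#N)[S:3][O:6]1`: C8 of the sulfine carries two cyanomethyl arms, each a methylene joined to a cyano group, while C5 of the alkyne carries a formyl group and C7 a methyl group.

The step drawn here, read from left to right, is a 1,3-dipolar cycloaddition of a sulfine (a thiocarbonyl oxide) to an alkyne.

On the left stand two molecules. The sulfine `N#CC[C:8](CC#N)=[S+:3][O-:6]` has C8 double-bonded to S3; S3 bears a formal plus charge, and O6, singly bonded to S3, bears a formal minus charge. The alkyne `C[C:7]#[C:5]C=O` is a chain of four carbons, with C5 and C7 joined by the triple bond and the aldehyde carbon on C5.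

On the right stands one molecule, `C[C:7]1=[C:5](C=O)[C:8](CC#N)(CC#N)[S:3][O:6]1`, with no formal charges and a ring of five atoms: O6, S3, C8, C5 and C7. Two bonds are new there. C8-C5 forms, joining the sulfine carbon to the alkyne carbon with the formyl group, and O6-C7 forms, joining the oxygen to the alkyne carbon with the methyl group. C8-S3 drops to a single bond. C5-C7 is a double bond on the right. No pair of atoms bonded on the left comes apart on the right. On the right C8 has four neighbours: S3, C5 and the two methylene carbons.

By reaction energy is meant the difference between the separate, relaxed molecules of the two sides; the comparison is of electronic energies in the gas phase; one set of geometries, optimised at B3LYP-D3(BJ)/def2-SVP, serves both levels.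

At B3LYP-D3(BJ)/def2-SVP this step's reaction energy is -75.7 kcal/mol; at B3LYP-D3(BJ)/def2-TZVP it is -56.9 kcal/mol: a shift of +18.8 kcal/mol.

Within the class, over 679 counted steps, the median shift is +19.0 kcal/mol and eight of ten fall between +17.7 kcal/mol and +20.7 kcal/mol; among those counted, this step lies inside that span.

Given a further step of the class, its reaction energy at B3LYP-D3(BJ)/def2-SVP plus 19.0 kcal/mol stands for the one at B3LYP-D3(BJ)/def2-TZVP, allowing 1.7 kcal/mol, that span's farthest reach from its median; the margin is on the shift between the two levels alone, not on how accurate either level is.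

On this step: -75.7 kcal/mol plus 19.0 kcal/mol gives -56.7 kcal/mol; the calculation at B3LYP-D3(BJ)/def2-TZVP has -56.9 kcal/mol, a gap of 0.2 kcal/mol, inside the margin.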